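In `C/[CH:6]=[N+:1](/C)[O-:5]`, C6 carries a methyl group and one hydrogen, and N1 carries a second methyl group beside O5. In `c1cc(C[C:7]#[CH:4])co1`, the end carbon C4 bears one hydrogen, and C7 bears a methylene group that links the triple bond to a furan ring.

What do these two molecules become? The step as drawn is `C/[CH:6]=[N+:1](/C)[O-:5].c1cc(C[C:7]#[CH:4])co1>>C[C@H:6]1[N:1](C)[O:5][CH:4]=[C:7]1Cc1ccoc1`.

As drawn, from left to right, this step is a 1,3-dipolar cycloaddition of a nitrone to an alkyne.

C6-C7 and O5-C4 are the two new bonds. C6-N1 drops to a single bond, and C7-C4 is drawn triple on the left and double on the right. The product holds a new ring of five atoms: C6, N1, O5, C4 and C7.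

Where does the geometry come from? The saddle point, with the reacting atoms in a ring of five atoms, and the minima on both sides were optimised at B3LYP-D3(BJ)/def2-SVP. Every other level here is a single point on those geometries.

How high is the barrier at the geometry's own level, what do the single points give, and how far does each stand from that value?

The setting, unless another is named: electronic energy, B3LYP-D3(BJ)/def2-SVP, the gas phase, with a barrier measured from the separated molecules. The climb to the saddle point comes out as a 9.1 kcal/mol barrier in electronic energy above the separated molecules at B3LYP-D3(BJ)/def2-SVP in the gas phase.

What do the single points give? The first keeps the basis set of the optimisation and omits the dispersion term. That single point gives an 18.4 kcal/mol barrier in electronic energy above the separated molecules at B3LYP/def2-SVP//B3LYP-D3(BJ)/def2-SVP in the gas phase. The second keeps the dispersion term and changes the basis set. This one returns an 8.2 kcal/mol barrier in electronic energy above the separated molecules at B3LYP-D3(BJ)/6-31G(d)//B3LYP-D3(BJ)/def2-SVP in the gas phase.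

Now the two ends of the step, taken in the same order. The optimisation's own level gives a reaction energy of -49.3 kcal/mol in electronic energy between the separate, relaxed molecules of the two sides at B3LYP-D3(BJ)/def2-SVP in the gas phase. The single point that omits the dispersion term gives a reaction energy of -41.5 kcal/mol in electronic energy between the separate, relaxed molecules of the two sides at B3LYP/def2-SVP//B3LYP-D3(BJ)/def2-SVP in the gas phase. The single point on the other basis set gives a reaction energy of -51.4 kcal/mol in electronic energy between the separate, relaxed molecules of the two sides at B3LYP-D3(BJ)/6-31G(d)//B3LYP-D3(BJ)/def2-SVP in the gas phase.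

How far does each single point stand from the geometry's own level, for the barrier? At B3LYP-D3(BJ)/def2-SVP, in electronic energy, the D3(BJ) dispersion term lowers the barrier, counted from the separated molecules, by 9.3 kcal/mol. For the other basis set, with B3LYP-D3(BJ)/def2-SVP as the reference, B3LYP-D3(BJ)/6-31G(d)//B3LYP-D3(BJ)/def2-SVP moves the barrier, counted from the separated molecules, by no more than 0.9 kcal/mol, in electronic energy in the gas phase: the two values count as about the same.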